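Which bonds have to be made and broken in this step, and between which labelled atoms: `COc1ccc([C:2]2=[CH:6][O:3][C:5]2(C)C)cc1>>COc1ccc([C:2]([CH:6]=[O:3])=[C:5](C)C)cc1`? The step drawn here, read from left to right, is a four-electron ring opening of a 2H-oxete. Count the changes in the drawing and you find one bond that breaks, O3-C5, and no new link between atoms that were apart on the reactant side. On the left you have `COc1ccc([C:2]2=[CH:6][O:3][C:5]2(C)C)cc1`, a four-membered ring of C2, C6, O3 and C5, with its one ring double bond between C2 and C6. On the right you have `COc1ccc([C:2]([CH:6]=[O:3])=[C:5](C)C)cc1`, an unsaturated aldehyde with no four-membered ring left in it. What happens to the bonds that stay as links? You can read each of them from the two drawings. C6-C2 drops to a single bond, and C6 is now the aldehyde carbon. O3-C6 rises to a double bond, which makes O3 the carbonyl oxygen. C2-C5 rises to a double bond, and that is the new carbon-carbon double bond of the product. And what do the reacting atoms carry? C2 bears a para-methoxyphenyl group, C5 bears two methyl groups, and C6 bears one hydrogen. The level is B3LYP-D3(BJ)/def2-SVP in the gas phase, for geometries and harmonic frequencies too; the two reaction energies told here are taken between the reactant and the product, each at its lowest located minimum, as the product side's energy less the reactant side's; the class is one in which one molecule becomes another; free energies are for ideal gases at 298.15 K, each species at 1 atm. This step's reaction energy: -19.6 kcal/mol in electronic energy, -21.2 kcal/mol in free energy; the correction is -1.6 kcal/mol. By itself the entropy term is -1.3 kcal/mol: no molecule is gained or lost, so little free motion is traded for vibration or back; beside the entropy term stands -0.3 kcal/mol of zero-point energy and thermal enthalpy. Whatever the class, over 14,077 computed steps in which one molecule becomes another, the largest with 26 non-hydrogen atoms, the middle one of the corrections is 0.0 kcal/mol; four in five stay between -1.7 kcal/mol and +2.8 kcal/mol; for a step whose class is not counted, that gives: the electronic reaction energy as it stands, margin 2.8 kcal/mol. Narrowed to this class (319 counted steps) the median correction is -1.3 kcal/mol and four in five fall between -2.0 kcal/mol and -0.7 kcal/mol; this step lies inside that range. On a further step of the class the estimate of the reaction energy in free energy is its electronic reaction energy less 1.3 kcal/mol, give or take 0.7 kcal/mol (how far that range reaches from its median); the two margins come from how far the corrections scatter; the error of the level itself is in neither. This step by the coarser rule: -19.6 kcal/mol unchanged, against -21.2 kcal/mol from the calculation, a gap of 1.6 kcal/mol, inside that rule's margin of 2.8 kcal/mol. By the class's rule the estimate is -19.6 kcal/mol less 1.3 kcal/mol, or -20.9 kcal/mol: a gap of 0.3 kcal/mol to the computed -21.2 kcal/mol, inside that rule's margin of 0.7 kcal/mol; here the class's rule comes nearer.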